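`Brc1ccc(C[C:7]#[CH:1])cc1.C[S:9][OH:8]`

Two bonds have to be made, C1-H8 and C7-S9, and one has to be broken, O8-H8, in this reaction: `Brc1ccc(C[C:7]#[CH:1])cc1.C[S:9][OH:8]>>C[S@@:9]([C:7](Cc1ccc(Br)cc1)=[CH2:1])=[O:8]`. As drawn, from left to right, this step is a syn addition of a sulfenic acid to an alkyne over five centres, giving the vinyl sulfoxide.

On the left stand two molecules. The alkyne is a benzene ring with bromine on one carbon and, on the carbon opposite, a methylene group that leads to C7. C7 is triple-bonded to C1, and C1 carries one hydrogen of its own at the end of the chain. In the sulfenic acid, S9 carries a methyl group and O8, and O8 carries H8.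

On the right stands one molecule, the vinyl sulfoxide. H8 passes from O8 to C1, which becomes a methylene end with two hydrogens. C7 has three neighbours in the product: C1, the methylene group on the way to the ring, and S9. C1-C7 is drawn there as a double bond. S9 has the methyl group, C7 and O8 around it, with the link between sulfur and oxygen drawn as a double bond, and the product is drawn with one defined configuration at S9. O8 has lost its hydrogen and is bonded to S9 alone.

The two levels differ in how the energy is computed, not in the structures: the geometries are those of B3LYP-D3(BJ)/def2-SVP; reaction energies are differences between the separate, relaxed molecules of the two sides; the comparison is of electronic energies in the gas phase. This step's reaction energy reads -29.7 kcal/mol at B3LYP-D3(BJ)/def2-SVP and -32.6 kcal/mol at ωB97M-V/def2-TZVP; the shift is -2.9 kcal/mol. In this class, with 289 steps counted, the median shift is -4.4 kcal/mol, with eight of ten between -5.1 kcal/mol and -2.8 kcal/mol; among those counted, this step lies inside that span. For a further step of this class, the class's rule gives that step's reaction energy at ωB97M-V/def2-TZVP as the one at B3LYP-D3(BJ)/def2-SVP less 4.4 kcal/mol, give or take 1.6 kcal/mol, as far as that span reaches from the median; what the margin covers is the shift's spread among the counted steps, not the error of either level. Worked on this step, -29.7 kcal/mol less 4.4 kcal/mol makes -34.1 kcal/mol; the calculation at ωB97M-V/def2-TZVP has -32.6 kcal/mol; the difference, 1.5 kcal/mol, is inside the margin.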